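Question: which bonds must be made and broken in `CC(=O)[N-:7][N+:8](C)=[CH2:5].[CH:3]#[CH:9]>>CC(=O)[N:7]1[N:8](C)[CH2:5][CH:3]=[CH:9]1`, and what stands at the atoms that carry them?

As drawn, from left to right, this step is a 1,3-dipolar cycloaddition of an azomethine imine to an alkyne.

Two bonds form: C5-C3 and N7-C9. No bond breaks outright. C5-N8, a double bond on the left, drops to a single bond, and C3-C9, a triple bond on the left, drops to a double bond. The left side holds two molecules. One is the azomethine imine, an open chain in which N7 bears a formal negative charge and N8 a formal positive charge. At its reacting atoms, N7 carries an acetyl group and C5 is a methylene end with two hydrogens, while N8 carries a methyl group. The other is acetylene, whose carbons C3 and C9 each carry one hydrogen. The right side holds one neutral molecule, a five-membered ring of N7, N8, C5, C3 and C9, in which the formal charges on N7 and N8 are gone.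

The level is B3LYP-D3(BJ)/def2-SVP in the gas phase, for geometries and harmonic frequencies too; throughout this class two molecules become one; both reaction energies are taken between the separate, relaxed molecules of the two sides, the reactant side's energy being taken off the product side's. The electronic reaction energy of this step, -63.8 kcal/mol, becomes -58.7 kcal/mol with zero-point energy: the correction amounts to +5.1 kcal/mol. Zero-point energy is what vibrations hold even at absolute zero; one molecule made from two has more vibrations than the two had together. Taking every class together, over 22,029 computed steps in which two molecules become one, none larger than 28 non-hydrogen atoms, the median of the corrections is +4.5 kcal/mol and four in five fall between +3.4 kcal/mol and +5.6 kcal/mol; where no class is known, add 4.5 kcal/mol to the electronic reaction energy and keep a margin of 1.1 kcal/mol. That count is mostly of cycloadditions, though, and a whole class of any kind can lie outside its margin. Counting this class alone, 137 steps give a median correction of +4.4 kcal/mol, four in five between +4.0 kcal/mol and +4.7 kcal/mol; this step's own correction lies over that range. The class's rule gives a further step's reaction energy with zero-point energy as its electronic reaction energy plus 4.4 kcal/mol, give or take 0.4 kcal/mol, as far as that range reaches from the median; a margin here is on the correction alone, not on the reaction energy's own accuracy. For this step the coarser estimate is -59.3 kcal/mol, the computed value -58.7 kcal/mol: 0.6 kcal/mol away, inside the coarser rule's margin of 1.1 kcal/mol. With the class's median instead, -63.8 kcal/mol plus 4.4 kcal/mol makes -59.4 kcal/mol, 0.7 kcal/mol away from the computed -58.7 kcal/mol, outside the class's margin of 0.4 kcal/mol; here the coarser rule comes nearer.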